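`N#Cc1ccc(-[n:4]2[n:1][n:9][c:3](-c3ccccc3)[n:8]2)cc1`

Start with the groups. N4 carries a phenyl ring with a cyano group at its para position, C3 carries a plain phenyl group, and N1, N9 and N8 carry no group at all. The ring has five atoms, four nitrogens and one carbon. The step as drawn: `N#Cc1ccc(-[n:4]2[n:1][n:9][c:3](-c3ccccc3)[n:8]2)cc1>>N#Cc1ccc([N-:4][N+:8]#[C:3]c2ccccc2)cc1.[N:1]#[N:9]`. The step drawn here, read from left to right, is a loss of dinitrogen from a 2,5-disubstituted tetrazole to a nitrile imine. C3-N9 breaks and N4-N1 breaks. N1 and N9 leave as dinitrogen, and N4, N8 and C3 stay joined.

From the structures alone the forecaster judged that the ring would be quite stable. It thought that the cyano group could take up some negative charge on N4, and that the phenyl group on C3 could conjugate with the new carbon-nitrogen triple bond, but it assumed that neither would help much. From that the forecaster inferred a figure for the barrier. The forecaster reasoned that the strong triple bond of dinitrogen would be set against a high-energy nitrile imine, so the transition state should come late. The forecaster thought that N4-N1 would be the weaker bond, a nitrogen-nitrogen single bond next to lone pairs. C3-N9 was thought to be the stronger bond. It expected N4-N1 to lengthen first and C3-N9 to follow. It pictured a single concerted passage with no intermediate, so the path should run in one stage.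

Now to the calculation. Barriers are counted from the minimum at the reactant end of the path; unless something else is named they are given in electronic energy, in the gas phase, at B3LYP-D3(BJ)/def2-SVP. Bond orders are Wiberg bond orders in the IAO basis and charges are IAO charges. On the climb, watch N4-N1 and C3-N9: 25% into the stretch of the path in which the bonds change, the electronic energy at B3LYP-D3(BJ)/def2-SVP in the gas phase stands at 25.2 kcal/mol above the minimum at the reactant end of the path; C3-N9 is 1.40 Å long (bond order 1.12), N4-N1 is 1.84 Å long (0.68).

Do the two bonds change together or one after the other? The blind forecast that N4-N1 would change before C3-N9 along the path holds: along the path C3-N9 lags behind N4-N1. In the calculation, N4-N1 is half changed at 28% of the stretch of the path in which the bonds change, while C3-N9 is half changed at 55% of that stretch.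

Where does the transition state lie? The transition state comes at 60% of that stretch. The climb comes out as a barrier of 36.3 kcal/mol in electronic energy above the minimum at the reactant end of the path at B3LYP-D3(BJ)/def2-SVP in the gas phase, next to a barrier of 44.7 kcal/mol in electronic energy above the minimum at the reactant end of the path at ωB97M-V/def2-TZVP//B3LYP-D3(BJ)/def2-SVP in the gas phase. The blind forecast of 37.0 kcal/mol for the barrier in electronic energy above the minimum at the reactant end of the path at B3LYP-D3(BJ)/def2-SVP in the gas phase lies 0.7 kcal/mol over the calculated value and counts as a hit. The two bonds to read there are C3-N9 and N4-N1: 60% into the stretch of the path in which the bonds change, the electronic energy at B3LYP-D3(BJ)/def2-SVP in the gas phase stands at 36.3 kcal/mol above the minimum at the reactant end of the path; C3-N9 is 1.78 Å long (bond order 0.52), N4-N1 is 2.23 Å long (0.28).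

At 60% of that stretch the path is not yet at its end: the energy there lies 21.2 kcal/mol above the minimum at the product end of the path. The calculation gives a 15.1 kcal/mol reaction energy in electronic energy between the minima at the two ends of the path at B3LYP-D3(BJ)/def2-SVP in the gas phase.

How far along the reaction does the transition state stand? The blind forecast that the transition state would be late holds: judged by how far the bond changes have come, the transition state is late.

And the shape of the path? The forecast that the path would run in one stage holds: along the path the bonds change in one stage.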